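`C#[CH:6].C[C:5](C)=[CH:7]N`

Notes to self, starting from the ring of four reacting atoms at the saddle point, H6, C6, C7 and C5, in this reaction: `C#[CH:6].C[C:5](C)=[CH:7]N>>C#[C:6][CH:7](N)[CH:5](C)C`. Sorted by what happens to the bonds, this step stands with steps that start from two molecules, from a public data set, recomputed at one level, in which likewise a carbon-carbon bond forms, a carbon-hydrogen bond forms, a carbon-hydrogen bond breaks and a carbon-carbon double bond becomes a single bond. In the steps of one class the same bonds change and the same ones share an atom; the members have at most 10 non-hydrogen atoms.

One molecule is ethyne, `C#[CH:6]`: two carbons joined by a triple bond, each carrying one hydrogen. The two ends are the same as drawn, and the labels pick out one of them: C6 and its hydrogen H6. The other carbon stays unlabelled, bonded to C6 and carrying the second hydrogen. The other molecule, `C[C:5](C)=[CH:7]N`, is an enamine. Its double bond runs between C5 and C7. C5 carries two methyl groups and no hydrogen, while C7 carries the amino group and one hydrogen.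

Now the bonds. C6-H6 breaks. The two atoms of that bond go to different ends of the double bond: C5-H6 forms at the carbon with the two methyl groups, and C7-C6 forms at the carbon with the amino group. C5-C7 drops to a single bond. The new molecule, `C#[C:6][CH:7](N)[CH:5](C)C`, is an open chain: C6 now bears C7 in place of H6, C7 bears the ethynyl group, the amino group, one hydrogen and C5, and C5 bears two methyl groups and the former H6.

B3LYP-D3(BJ)/def2-SVP for energies, geometries and harmonic frequencies alike, ideal gases at 298.15 K and 1 atm each; in this class two molecules meet at the saddle point, and barriers count from the separated molecules. A free energy of activation holds more than the electronic barrier: the changes in zero-point energy and thermal enthalpy, and the entropy change times minus the temperature. This step's barrier is 50.8 kcal/mol in electronic energy and 59.5 kcal/mol in free energy: a correction of +8.7 kcal/mol. By itself the entropy term is +9.0 kcal/mol: two molecules that moved freely are one unit at the saddle point, and that motion is now vibration. Among 72 steps of this class the correction runs from +10.0 kcal/mol to +14.5 kcal/mol in four cases of five, with +12.5 kcal/mol as its median; the step told here lies under that range. Adding 12.5 kcal/mol to the electronic barrier of each of these steps gave the one in free energy to within 2.5 kcal/mol in at least four cases in five: the margin to keep. The rule's answer for this step is 63.3 kcal/mol, the calculated barrier 59.5 kcal/mol; they part by 3.8 kcal/mol: outside the margin.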